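`C[C:3]#[N+:5][C-:7](c1ccc(C#N)cc1)[CH:4]=[CH2:6]`

Bond to make: C3-C6; bonds to redraw: C7-C4, C3-N5 and C4-C6, all in `C[C:3]#[N+:5][C-:7](c1ccc(C#N)cc1)[CH:4]=[CH2:6]>>C[C:3]1=[N:5][C:7](c2ccc(C#N)cc2)=[CH:4][CH2:6]1`. The step drawn here, read from left to right, is a 1,5-electrocyclisation of a C-vinyl nitrile ylide.

Note to self, reactant first: `[CH2:6]=[CH:4][C-:7]([N+:5]#[C:3]C)c1ccc(C#N)cc1` is an open chain with two formal charges on neighbouring atoms, plus on N5 and minus on C7. Reading along the chain from the methyl end: a methyl group on C3, C3 triple-bonded to N5, N5 bonded to C7, C7 bonded to C4, C4 double-bonded to C6. C3 has the methyl group and N5 as its two partners. C7 carries the para-cyanophenyl group, and that group takes no part in the bond changes as drawn. C4 bears one hydrogen. C6 is the methylene end, with two hydrogens. The chain ends that have to meet are C3 and C6, with N5, C7 and C4 between them. Nothing breaks outright: no atom leaves and no hydrogen moves.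

Now the bond changes. C3-C6 forms and closes the ring. C4-C6 drops to a single bond, C7-C4 rises to a double bond, and C3-N5 goes from triple to double as drawn.

The product, `C[C:3]1=[N:5][C:7](c2ccc(C#N)cc2)=[CH:4][CH2:6]1`, is a neutral five-membered ring with no formal charges left. C3 now bears the methyl group, the double bond to N5 and the new bond to C6, and C6 is a ring methylene. C7 keeps its aryl group and now bears the double bond to C4.

The geometries come from B3LYP-D3(BJ)/def2-SVP; the barriers, electronic energies in the gas phase, count from the reactant at its lowest located minimum. From M06-2X/def2-TZVP to ωB97M-V/def2-TZVP this step's barrier goes from 11.7 kcal/mol to 8.9 kcal/mol: by -2.8 kcal/mol. Its class, 39 steps computed alike, has a median of -2.8 kcal/mol for that change, with eight of ten from -3.2 kcal/mol to -2.6 kcal/mol: this step lies inside that span. In eight of ten or more of these steps the class's median, added to the barrier at M06-2X/def2-TZVP, gave the barrier at ωB97M-V/def2-TZVP to within 0.4 kcal/mol: on a next step of the class computed alike allow for that much. For this step the sum is 8.9 kcal/mol and the barrier at ωB97M-V/def2-TZVP 8.9 kcal/mol: 0.0 kcal/mol apart, within the allowance; without the median added the miss is 2.8 kcal/mol; this step is one of the 39 steps counted.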